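Faced with `C/[N:9]=[C:3](\C)[O:1][c:2]1cccc(C(F)F)c1>>C[N:9]([C:3](C)=[O:1])[c:2]1cccc(C(F)F)c1`, the forecaster thought of the aryl carbon C2 passing from O1 to N9. As drawn, from left to right, this step is a Chapman rearrangement. On the left of the arrow C2 is bonded to O1, and C3 carries O1, a methyl group and a double bond to N9. On the right C2 is bonded to N9, which also carries C3 and its methyl group, and C3 carries a double bond to O1. C2-N9 forms and C2-O1 breaks in the same step, while O1-C3 rises to a double bond and C3-N9 drops to a single bond. The difluoromethyl group stands meta to C2 on both sides of the arrow.

The forecaster expected the nitrogen lone pair to attack C2 as C2-O1 lengthened. It pictured a cyclic arrangement of O1, C3, N9 and C2 on the way across. It reasoned that the nitrogen would have to approach C2 at an awkward angle. The aryl ring, it thought, would have to bend out of its plane to accept the nitrogen. The forecaster reasoned that amide formation would offer a strong driving force, but it thought part of the penalty would remain. It expected the difluoromethyl group to help a little through an inductive pull alone. From these costs the forecaster inferred a figure for the barrier. For the geometry, the forecaster assumed that one bond would form as the other broke. It expected each of the two bonds to be stretched by a comparable fraction. The forecaster concluded that the transition state would be central. It guessed a length for each of the two bonds.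

The calculation locates a saddle point with a single imaginary frequency of 587i cm-1. The motion across it divides between the two bonds that the drawing singles out: C2-N9 makes up 46% of the stretching of the two forming and breaking bonds in the imaginary mode; C2-O1 makes up 54% of the stretching of the two forming and breaking bonds in the imaginary mode. Consider the nitrogen side of the aryl carbon. The optimised structures have C2-N9 measuring 1.42 Å at the product end of the path and C2-N9 measuring 1.81 Å at the transition state. The forecast of 1.95 Å for C2-N9 was 0.14 Å too long, which counts as a hit. On the oxygen side, the same path shows C2-O1 measuring 1.38 Å at the reactant end of the path and C2-O1 measuring 1.68 Å at the transition state. The forecast of 1.85 Å for C2-O1 was 0.17 Å too long.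

How far have the bonds come at the saddle point? By bond order is meant the Wiberg bond order in the IAO basis, by charge the IAO charge, at B3LYP-D3(BJ)/def2-SVP. The computed structure carries a C2-N9 bond order of 0.52 at the transition state and a C2-O1 bond order of 0.59. Around C3 it has an O1-C3 bond order of 1.26 and a C3-N9 bond order of 1.56. The charges can be read atom by atom. The oxygen O1 has a charge of -0.32 e on O1 at the reactant end of the path and a charge of -0.39 e on O1 at the transition state. The nitrogen N9 has a charge of -0.33 e on N9 at the reactant end of the path and a charge of -0.22 e on N9 at the transition state. Progress along the two drawn bonds can be stated directly: C2-N9 stands at 50% of its change in bond order, and C2-O1 stands at 41% of its change in bond order. On average the two forming and breaking bonds stand at 45% of their change in bond order. The blind forecast that the transition state would be central holds: this is a central transition state. Along the path the bonds change in one stage.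

The energies remain. Barriers are counted from the minimum at the reactant end of the path; unless something else is named they are given in electronic energy, in the gas phase, at ωB97M-V/def2-TZVP//B3LYP-D3(BJ)/def2-SVP. Between the two ends of the step the calculation has a reaction energy of -18.1 kcal/mol in electronic energy between the minima at the two ends of the path at ωB97M-V/def2-TZVP//B3LYP-D3(BJ)/def2-SVP in the gas phase. Two continuum descriptions of the surroundings come next. Going from the gas phase to the SMD (solvation model based on density) continuum model of toluene at B3LYP-D3(BJ)/def2-SVP, in electronic energy, lowers the barrier, counted from the reactant at its lowest located minimum, by 2.3 kcal/mol. Likewise, going from the gas phase to the SMD (solvation model based on density) continuum model of acetonitrile at B3LYP-D3(BJ)/def2-SVP, in electronic energy, lowers the barrier, counted from the reactant at its lowest located minimum, by 4.3 kcal/mol. As to the height of the saddle point itself, the barrier in electronic energy above the minimum at the reactant end of the path in the gas phase, always with the saddle point and the minima on both sides as optimised at B3LYP-D3(BJ)/def2-SVP, comes to 39.4 kcal/mol at B3LYP-D3(BJ)/def2-SVP, 39.9 kcal/mol at B3LYP-D3(BJ)/6-31G(d), 39.7 kcal/mol at ωB97X-D/def2-SVP, 39.7 kcal/mol at ωB97X-D/def2-TZVP and 39.5 kcal/mol at ωB97M-V/def2-TZVP. The blind forecast of 41.0 kcal/mol for the barrier in electronic energy above the minimum at the reactant end of the path at ωB97M-V/def2-TZVP//B3LYP-D3(BJ)/def2-SVP in the gas phase was 1.5 kcal/mol too high, which counts as a hit.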